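The two molecules on the left of this reaction are both ketenes, and they differ in what their outer carbons carry. In `C[C:4](Cl)=[C:2]=O`, C4 bears a methyl group and a chlorine atom and is doubly bonded to C2, which carries an oxygen. In `[O:3]=[C:6]=CCl`, C6 is the central ketene carbon, doubly bonded to O3 on one side and on the other to a carbon bearing a chlorine atom and a hydrogen. The product, `C[C@:4]1(Cl)[C:2](=O)[O:3]/[C:6]1=C\Cl`, has a four-membered ring made of C4, C6, O3 and C2. In that ring C4 retains the methyl group and the chlorine atom, C6 retains its double bond to the chlorine-bearing carbon outside the ring, and C2 retains its carbonyl oxygen. Two bonds form: C4-C6 and C2-O3. C4-C2 drops to a single bond, and C6-O3 drops to a single bond.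

The step drawn here, read from left to right, is a [2+2] cycloaddition of two ketenes to a 4-alkylidene beta-lactone (the diketene type).

What, then, is the barrier of this step? The phrase conceals several choices. From which point on the energy surface is the climb counted? How far does the figure move when the same structures are evaluated at other levels? And what becomes of it when a continuum medium surrounds the molecules?

One convention comes before any figure: the level is ωB97M-V/def2-TZVP//B3LYP-D3(BJ)/def2-SVP in the gas phase and the energies are given in electronic energy, unless something else is named; a barrier is counted from the separated molecules. On this convention the step has a barrier in electronic energy above the separated molecules at ωB97M-V/def2-TZVP//B3LYP-D3(BJ)/def2-SVP in the gas phase that comes to 12.2 kcal/mol. The same saddle point also carries a barrier in electronic energy above the complex of the two partners at ωB97M-V/def2-TZVP//B3LYP-D3(BJ)/def2-SVP in the gas phase that comes to 15.9 kcal/mol.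

The gap between the two zeros can also be read at the level of the geometry. Counted from the complex of the two partners the barrier in electronic energy at B3LYP-D3(BJ)/def2-SVP in the gas phase is 5.9 kcal/mol higher than counted from the separated molecules. Keep basis-set superposition in mind: with a double-zeta basis, partners that sit close use each other's basis functions, so the complex and the saddle point both come out a few kcal/mol too low relative to the separated molecules.

The next question concerns the energy evaluation alone. Across the levels at hand, keeping the structures of the saddle point and of the minima on both sides as B3LYP-D3(BJ)/def2-SVP gave them, the barrier in electronic energy above the separated molecules in the gas phase is 8.8 kcal/mol at B3LYP-D3(BJ)/def2-SVP, 11.0 kcal/mol at M06-2X/6-31G(d), 12.4 kcal/mol at M06-2X/def2-TZVP and 12.2 kcal/mol at ωB97M-V/def2-TZVP. The same series can also be read as shifts. In electronic energy in the gas phase, the change from B3LYP-D3(BJ)/def2-SVP to M06-2X/6-31G(d)//B3LYP-D3(BJ)/def2-SVP raises the barrier, counted from the separated molecules, by 2.3 kcal/mol. The same comparison, made with the other basis set of that functional, comes next. In electronic energy in the gas phase, the change from B3LYP-D3(BJ)/def2-SVP to M06-2X/def2-TZVP//B3LYP-D3(BJ)/def2-SVP raises the barrier, counted from the separated molecules, by 3.6 kcal/mol.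

The surrounding medium comes last. Going from the gas phase to a conductor-like polarizable continuum model of acetonitrile at B3LYP-D3(BJ)/def2-SVP, in electronic energy, lowers the barrier, counted from the separated molecules, by 5.1 kcal/mol, and going from the gas phase to the SMD (solvation model based on density) continuum model of acetonitrile at B3LYP-D3(BJ)/def2-SVP, in electronic energy, lowers the barrier, counted from the separated molecules, by 4.6 kcal/mol. A second pair of shifts comes next. Going from the gas phase to a conductor-like polarizable continuum model of toluene at B3LYP-D3(BJ)/def2-SVP, in electronic energy, lowers the barrier, counted from the separated molecules, by 2.6 kcal/mol, and going from the gas phase to the SMD (solvation model based on density) continuum model of toluene at B3LYP-D3(BJ)/def2-SVP, in electronic energy, lowers the barrier, counted from the separated molecules, by 1.8 kcal/mol.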